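`CC(C)(C)[C:6]1=[C:2](C(F)F)[C:7](=[O:9])[C:10](=[O:1])[O:4]1>>CC(C)(C)[C:6]([C:2](C(F)F)=[C:7]=[O:9])=[O:4].[C-:10]#[O+:1]`

`CC(C)(C)[C:6]1=[C:2](c2ccco2)[C:7](=[O:9])[C:10](=[O:1])[O:4]1>>CC(C)(C)[C:6]([C:2](c1ccco1)=[C:7]=[O:9])=[O:4].[C-:10]#[O+:1]`

The two reactions drawn here belong to one class: read from left to right, each is a loss of carbon monoxide from a furan-2,3-dione to an alpha-oxoketene.

The core stays put in both reactions. Each reactant is a five-membered ring holding one oxygen, two neighbouring carbonyl groups and one carbon-carbon double bond. Walking round the ring gives O4, C6, C2, C7, C10 and back to O4. C6 carries the tert-butyl group and is double-bonded to C2. C7 carries the carbonyl oxygen O9, and C10 carries the carbonyl oxygen O1 and is bonded to the ring oxygen O4.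

The difluoromethyl member and the 2-furyl member break the same two bonds, O4-C10 and C10-C7. That opens the ring and sends C10 off with O1 as carbon monoxide. No new bond joins two atoms that were apart. In what remains, C2-C6 drops to a single bond, C7-C2 rises to a double bond, and O4-C6 rises to a double bond; in the carbon monoxide, C10-O1 rises to a triple bond. C6 ends up as a ketone carbon holding the tert-butyl group, and C7 as the ketene carbon holding O9.

The one group that changes sits on C2: a difluoromethyl group in the difluoromethyl member, and a furan ring, joined through the carbon next to its oxygen, in the 2-furyl member. C2 keeps the same three neighbours throughout and stands directly next to C7, which gives up its bond to C10. Each member's products are carbon monoxide and an alpha-oxoketene with its own group still on C2.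

No lower barrier is named where the two lie within 1.0 kcal/mol; all barriers here are electronic energies in the gas phase; one set of geometries, from B3LYP-D3(BJ)/def2-SVP, serves both levels; both members' barriers are counted from the reactant at its lowest located minimum.

The barriers at B3LYP-D3(BJ)/def2-SVP are 34.4 kcal/mol for the difluoromethyl member and 34.8 kcal/mol for the 2-furyl member; at 0.4 kcal/mol apart the two are too close to call.

The difluoromethyl member comes to a barrier of 33.1 kcal/mol at ωB97M-V/def2-TZVP, the 2-furyl member to one of 31.5 kcal/mol; the 2-furyl member's is the lower by 1.6 kcal/mol.

Going from B3LYP-D3(BJ)/def2-SVP to ωB97M-V/def2-TZVP, the barrier of the difluoromethyl member moves by -1.3 kcal/mol, that of the 2-furyl member by -3.3 kcal/mol; the gap between the two, counted as the 2-furyl member's barrier less the difluoromethyl member's, changes from +0.4 kcal/mol to -1.6 kcal/mol, by 2.0 kcal/mol.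

Among 345 counted pairs that 238 reactions of the class form, 0.7 kcal/mol is the median size of a barrier's move and 0.5 kcal/mol that of a gap's; eight of ten gaps move by 1.9 kcal/mol or less; of the 196 pairs whose gap is called at B3LYP-D3(BJ)/def2-SVP, the order is kept at ωB97M-V/def2-TZVP by 171, turned round by 2 and too close to call for 23; this pair is among those counted.

When a further pair of the class is taken up, the gap at B3LYP-D3(BJ)/def2-SVP carries over to ωB97M-V/def2-TZVP as it is, within 1.9 kcal/mol in eight cases of ten; against a gap's 0.5 kcal/mol, a barrier's own median move is 0.7 kcal/mol: more, but not twice as much; the 1.9 kcal/mol comes from the spread of the gaps' moves and holds nothing of the error of either level.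

This pair's own move of the gap, 2.0 kcal/mol, lies beyond the 1.9 kcal/mol of eight in ten; at B3LYP-D3(BJ)/def2-SVP the two are too close to call; at ωB97M-V/def2-TZVP the 2-furyl member has the lower barrier.

How often such an estimate holds was counted on some computed cases of the class; for further cases it may hold less often.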